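`C[C:3](Cl)=[C:5]=O.C[C:6](F)=[C:4]=O`

Start with what hangs on the reacting carbons. One molecule has C3 carrying a methyl group and a chlorine, double-bonded to C5, and C5 carries nothing but its oxygen. The other molecule is built the same way, with a fluorine in place of the chlorine: C6 carries a methyl group and the fluorine and is double-bonded to C4, and C4 carries only its oxygen. So each molecule has one carbon with two substituents and one carbon with a double bond to oxygen. The reaction as drawn: `C[C:3](Cl)=[C:5]=O.C[C:6](F)=[C:4]=O>>C[C@:3]1(Cl)[C:5](=O)[C@@:6](C)(F)[C:4]1=O`.

The step drawn here, read from left to right, is a [2+2] cycloaddition of two ketenes to a cyclobutane-1,3-dione.

Reading the labels, two bonds form, C3-C4 and C5-C6. C3-C5 drops to a single bond, and so does C6-C4. The product ring runs C3, C5, C6, C4 and back to C3, so it has four members. C5 and C4 stand across the ring from each other and keep their oxygens as carbonyl groups. C3 and C6 stand across from each other too, each still with its methyl group and its halogen.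

The saddle point and the minima on both sides were optimised at B3LYP-D3(BJ)/def2-SVP, and every other level here is a single point on those geometries. What open questions do I want answered? How high is this saddle point at the geometry's own level? What does each single point give for it? What changes when the count starts from the complex of the two molecules?

The level is B3LYP-D3(BJ)/def2-SVP in the gas phase and the energies are given in electronic energy, unless something else is named; a barrier is counted from the separated molecules. For this saddle point the calculation finds a barrier of 1.5 kcal/mol in electronic energy above the separated molecules at B3LYP-D3(BJ)/def2-SVP in the gas phase. The path also passes through a complex of the two molecules, with a barrier of 7.9 kcal/mol in electronic energy above the complex of the two partners at B3LYP-D3(BJ)/def2-SVP in the gas phase. Counted from the complex of the two partners the barrier in electronic energy at B3LYP-D3(BJ)/def2-SVP in the gas phase is 6.4 kcal/mol higher than counted from the separated molecules. The depth of the complex is no sharp number here: in a double-zeta basis close partners borrow each other's basis functions, and that lowers both the complex and the transition state by a few kcal/mol against the separated molecules.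

Now the single points, one level after another, on those same geometries. The first brings a barrier of 7.6 kcal/mol in electronic energy above the separated molecules at B3LYP/6-31G(d)//B3LYP-D3(BJ)/def2-SVP in the gas phase. The second brings a barrier of 1.2 kcal/mol in electronic energy above the separated molecules at B3LYP-D3(BJ)/6-31G(d)//B3LYP-D3(BJ)/def2-SVP in the gas phase. The complex has its own number there, a barrier of 6.8 kcal/mol in electronic energy above the complex of the two partners at B3LYP-D3(BJ)/6-31G(d)//B3LYP-D3(BJ)/def2-SVP in the gas phase.

Now the product end of the path, with the four-membered ring closed. How much energy lies between the two sides? For the geometry's own level the calculation has a reaction energy in electronic energy between the separate, relaxed molecules of the two sides at B3LYP-D3(BJ)/def2-SVP in the gas phase that comes to -40.5 kcal/mol. Next in line stands a reaction energy in electronic energy between the separate, relaxed molecules of the two sides at B3LYP/6-31G(d)//B3LYP-D3(BJ)/def2-SVP in the gas phase that comes to -35.0 kcal/mol. Then comes a reaction energy in electronic energy between the separate, relaxed molecules of the two sides at B3LYP-D3(BJ)/6-31G(d)//B3LYP-D3(BJ)/def2-SVP in the gas phase that comes to -41.5 kcal/mol.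

Back to the barrier, and to the gap between each single point and the geometry's own level, in the same order. Going from B3LYP-D3(BJ)/def2-SVP to B3LYP/6-31G(d)//B3LYP-D3(BJ)/def2-SVP, in electronic energy in the gas phase, raises the barrier, counted from the separated molecules, by 6.0 kcal/mol. For the second single point, going from B3LYP-D3(BJ)/def2-SVP to B3LYP-D3(BJ)/6-31G(d)//B3LYP-D3(BJ)/def2-SVP, in electronic energy in the gas phase, moves the barrier, counted from the separated molecules, by 0.4 kcal/mol, which counts as about the same.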